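I look at the drawing before anything else: `CC(=O)/[CH:2]=[N+:5](/C)[O-:8].c1coc([C:9]#[CH:3])n1>>CC(=O)[C@H:2]1[N:5](C)[O:8][CH:3]=[C:9]1c1ncco1`. C2 carries an acetyl group and one hydrogen. N5 next to it carries a methyl group and O8, with a positive formal charge on N5 and a negative one on O8. On the other partner, C3 is the end carbon of the triple bond and keeps its hydrogen, and C9 carries the oxazole ring. Two bonds form, C2-C9 and O8-C3, and a five-membered ring closes through C2, N5, O8, C3 and C9. C2-N5 drops to a single bond. C9-C3 is triple on the left and double on the right.

The step drawn here, read from left to right, is a 1,3-dipolar cycloaddition of a nitrone to an alkyne.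

Now my questions. How high is the barrier of this step? From which point do I count it? What happens to the number when I change the level or the medium on the same structures?

I fix the convention: unless something else is named, an energy here is an electronic energy at ωB97M-V/def2-TZVP on geometries from B3LYP-D3(BJ)/def2-SVP in the gas phase and a barrier is counted from the separated molecules. The climb to the saddle point comes out as a 9.2 kcal/mol barrier at ωB97M-V/def2-TZVP//B3LYP-D3(BJ)/def2-SVP in the gas phase, in electronic energy, above the separated molecules.

Two partners can also sit in a complex, and that minimum is a starting point of its own. I count from there next. The same saddle point now stands at a 16.8 kcal/mol barrier at ωB97M-V/def2-TZVP//B3LYP-D3(BJ)/def2-SVP in the gas phase, in electronic energy, above the complex of the two partners. How far apart do the two zeros lie at the level of the geometries? Counted from the complex of the two partners the barrier in electronic energy at B3LYP-D3(BJ)/def2-SVP in the gas phase is 9.5 kcal/mol higher than counted from the separated molecules. Keep basis-set superposition in mind: with a double-zeta basis, partners that sit close use each other's basis functions, so the complex and the saddle point both come out a few kcal/mol too low relative to the separated molecules.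

Now I change one thing only. The structures stay as they are. The barrier in electronic energy above the separated molecules in the gas phase, always with the saddle point and the minima on both sides as optimised at B3LYP-D3(BJ)/def2-SVP, comes to 5.7 kcal/mol at B3LYP-D3(BJ)/def2-SVP, 13.9 kcal/mol at B3LYP/6-31G(d), 8.5 kcal/mol at M06-2X/6-311+G(d,p), 10.7 kcal/mol at ωB97X-D/6-311+G(d,p) and 9.2 kcal/mol at ωB97M-V/def2-TZVP.

I take the shifts against the level of the geometries one at a time. With B3LYP-D3(BJ)/def2-SVP as the reference, B3LYP/6-31G(d)//B3LYP-D3(BJ)/def2-SVP gives a barrier, counted from the separated molecules, that is 8.2 kcal/mol higher, in electronic energy in the gas phase. Next, with B3LYP-D3(BJ)/def2-SVP as the reference, M06-2X/6-311+G(d,p)//B3LYP-D3(BJ)/def2-SVP gives a barrier, counted from the separated molecules, that is 2.8 kcal/mol higher, in electronic energy in the gas phase. And for the third shift, with B3LYP-D3(BJ)/def2-SVP as the reference, ωB97X-D/6-311+G(d,p)//B3LYP-D3(BJ)/def2-SVP gives a barrier, counted from the separated molecules, that is 5.0 kcal/mol higher, in electronic energy in the gas phase.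

The medium comes last. I begin with the first of two solvents and its two continuum models. At B3LYP-D3(BJ)/def2-SVP, in electronic energy, a conductor-like polarizable continuum model of toluene in place of the gas phase raises the barrier, counted from the separated molecules, by 2.1 kcal/mol. With the second model, at B3LYP-D3(BJ)/def2-SVP, in electronic energy, the SMD (solvation model based on density) continuum model of toluene in place of the gas phase raises the barrier, counted from the separated molecules, by 2.1 kcal/mol. I turn to the other solvent and take its two models in turn. At B3LYP-D3(BJ)/def2-SVP, in electronic energy, a conductor-like polarizable continuum model of acetonitrile in place of the gas phase raises the barrier, counted from the separated molecules, by 3.8 kcal/mol. Then, at B3LYP-D3(BJ)/def2-SVP, in electronic energy, the SMD (solvation model based on density) continuum model of acetonitrile in place of the gas phase raises the barrier, counted from the separated molecules, by 3.5 kcal/mol.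

Where does the step lead? The step shows a -43.7 kcal/mol reaction energy at B3LYP-D3(BJ)/def2-SVP in the gas phase, in electronic energy, between the minima at the two ends of the path. The path shows a -47.3 kcal/mol reaction energy at ωB97M-V/def2-TZVP//B3LYP-D3(BJ)/def2-SVP in the gas phase, in electronic energy, between the minima at the two ends of the path.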